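As drawn, the two reactants differ at a single position. The methoxymethyl member is `COC[N+:8]([B-:7](C)(C)[CH2:1][CH:5]=[CH2:4])=[CH2:6]` and the ethyl member is `CC[N+:8]([B-:7](C)(C)[CH2:1][CH:5]=[CH2:4])=[CH2:6]`, and in each the varied group stands on N8. Besides that group, N8 carries C6, the methylene carbon of its double bond, and B7, the boron that also bears two methyl groups and the allyl chain of C1, C5 and C4. N8 keeps all three neighbours in the reaction, while C6 gains a bond and B7 loses one. The varied group stands on the atom between them. B7 bears a formal negative charge and N8 a formal positive charge, and both are neutral in the product.

The methoxymethyl member undergoes `COC[N+:8]([B-:7](C)(C)[CH2:1][CH:5]=[CH2:4])=[CH2:6]>>COC[N:8]([B:7](C)C)[CH2:6][CH2:4][CH:5]=[CH2:1]`. The ethyl member undergoes the same change of bonds. C4-C6 forms and C1-B7 breaks. C4-C5 drops to a single bond, C5-C1 rises to a double bond, and N8-C6 drops to a single bond. At the transition state the reacting atoms form a ring of six atoms, a boat in both members.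

The forecaster reasoned from these structures that the group on N8 would act electronically through the iminium unit. It thought that an ethyl group would be a plain donor to the positive charge at nitrogen. It expected the oxygen of a methoxymethyl group to pull electrons inductively and to leave the iminium carbon a better acceptor for the allyl carbon. That same pull should raise the energy of the charge-separated reactant relative to the transition state. The forecaster pictured the oxygen lone pairs offering some electrostatic relief at C6. The forecaster concluded that the methoxymethyl member should have the lower barrier. It reasoned that the gap should stay limited because the charge transfer would be partial, and it guessed a figure for that gap.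

Barriers are counted from the minimum at the reactant end of the path; unless something else is named they are given in electronic energy, in the gas phase, at ωB97M-V/def2-TZVP//B3LYP-D3(BJ)/def2-SVP. Now the order of the two members. The blind forecast that the methoxymethyl member would have the lower barrier holds: the barrier in electronic energy above the minimum at the reactant end of the path at ωB97M-V/def2-TZVP//B3LYP-D3(BJ)/def2-SVP in the gas phase for the ethyl member, 13.0 kcal/mol, is higher than that for the methoxymethyl member, 11.5 kcal/mol. The blind forecast of 1.5 kcal/mol for the gap by which the methoxymethyl member would lie below the other, both barriers taken in electronic energy above the minimum at the reactant end of the path at ωB97M-V/def2-TZVP//B3LYP-D3(BJ)/def2-SVP in the gas phase, came out exactly right, which counts as a hit. In the calculation, the barrier in electronic energy above the minimum at the reactant end of the path at ωB97M-V/def2-TZVP//B3LYP-D3(BJ)/def2-SVP in the gas phase of the ethyl member lies 1.5 kcal/mol above that of the methoxymethyl member.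

Each member's transition state can now be taken bond by bond. N8 stands next to B7. The bond to look at next is C1-B7. C1-B7 at the transition state of the ethyl member, 2.01 Å, is longer than that bond at the transition state of the methoxymethyl member, 1.95 Å. By bond order is meant the Wiberg bond order in the IAO basis, at B3LYP-D3(BJ)/def2-SVP. At C6 the question is C4-C6, and the two members are about the same in the C4-C6 distance and the mean share of their change in bond order that the two forming and breaking bonds have made, all at the transition state. How evenly the two bonds change is a separate measure: the synchronicity at the transition state of the methoxymethyl member, 0.98, is larger than that at the transition state of the ethyl member, 0.91. On position along the path, the transition state is early in both members.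

The step ends at `C=CCCN(COC)B(C)C` for the methoxymethyl member and at `C=CCCN(CC)B(C)C` for the ethyl member. The reaction energy in electronic energy between the minima at the two ends of the path at ωB97M-V/def2-TZVP//B3LYP-D3(BJ)/def2-SVP in the gas phase for the ethyl member, -28.5 kcal/mol, is higher than that for the methoxymethyl member, -32.1 kcal/mol.

Does the C1-B7 distance at the transition state go along with the barrier in this pair?

In this pair the lower barrier in electronic energy above the minimum at the reactant end of the path at ωB97M-V/def2-TZVP//B3LYP-D3(BJ)/def2-SVP in the gas phase goes with the shorter C1-B7 distance at the transition state.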